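In `C=[C:3]1[O:6][C:9](=O)[C@:8]1(C)CC#N>>C=[C:3]=[O:6].C[C:8](CC#N)=[C:9]=O`, the bonds that have to break are C8-C3 and C9-O6. The step drawn here, read from left to right, is a [2+2] cycloreversion of a 4-alkylidene beta-lactone to two ketenes. The reactant, `C=[C:3]1[O:6][C:9](=O)[C@:8]1(C)CC#N`, is one neutral molecule built on a four-membered ring of three carbons and one oxygen. C3 carries an exocyclic methylene group and C9 a carbonyl oxygen. C8 is a drawn stereocentre and carries a methyl group and a cyanomethyl group, whose cyano group stands one methylene away from the ring. The two broken bonds lie opposite each other in the ring and divide it into two pairs of atoms, C3 with O6 and C8 with C9. What is new on the product side is a second bond within each pair, between atoms already joined in the reactant. O6-C3 rises to a double bond. C8-C9 rises to a double bond. The pair C3 and O6 ends up in `C=[C:3]=[O:6]`, the unsubstituted ketene, with C3 as its central carbon. The pair C8 and C9 ends up in `C[C:8](CC#N)=[C:9]=O`, a disubstituted ketene, with C9 as its central carbon and C8 as its substituted end. C8 bears no stereo mark on the product side. Of the ten non-hydrogen atoms of the reactant, three stand in the unsubstituted ketene and seven in the disubstituted one. A single level serves throughout, B3LYP-D3(BJ)/def2-SVP in the gas phase, for geometries and harmonic frequencies too; throughout this class one molecule becomes two; a reaction energy here is the product side's energy less the reactant side's, taken between the separate, relaxed molecules of the two sides; 298.15 K, every species an ideal gas at 1 atm. This step has an electronic reaction energy of 30.7 kcal/mol; in free energy it stands at 13.2 kcal/mol: a correction of -17.5 kcal/mol. -14.2 kcal/mol is the entropy term by itself: splitting one molecule into two trades vibration for translation and rotation; beside the entropy term stands -3.3 kcal/mol of zero-point energy and thermal enthalpy. Across all classes, over 8,144 computed steps in which one molecule becomes two (none larger than 24 non-hydrogen atoms), around a median of -15.1 kcal/mol, four in five of the corrections lie from -17.1 kcal/mol to -13.3 kcal/mol; for a step whose class is not counted, that gives: electronic reaction energy less 15.1 kcal/mol, margin 2.0 kcal/mol. That margin comes from the steps counted, most of which lose a small molecule, and does not hold for every class: many steps that split a molecule take off about 18 kcal/mol. In this class by itself 54 steps are counted: a median correction of -17.2 kcal/mol, with four in five from -17.7 kcal/mol to -16.9 kcal/mol; the step told here stands inside that range. On a further step of the class the estimate of the reaction energy in free energy is its electronic reaction energy less 17.2 kcal/mol, give or take 0.5 kcal/mol, that range's farthest reach from its median; the margins told here describe the correction's spread, not the reaction energy's accuracy. For this step the count of molecules alone leads to 15.6 kcal/mol, the calculation to 13.2 kcal/mol: a gap of 2.4 kcal/mol, outside the count's margin of 2.0 kcal/mol. With the class known, 30.7 kcal/mol less 17.2 kcal/mol comes to 13.5 kcal/mol, which leaves 0.3 kcal/mol to the computed 13.2 kcal/mol, inside the class's margin of 0.5 kcal/mol; here the class's rule comes nearer.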